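What happens to this oxygen-bridged bicycle when it splits, and how high is its barrier?

Let us start from what is drawn, and from the groups on and next to the reacting atoms: `COc1cccc([C:7]2=[CH:9][C@@H:8]3O[C@H:4]2[CH:2]=[CH:6]3)c1>>COc1cccc(-[c:7]2[cH:9][cH:8]o[cH:4]2)c1.[CH:6]#[CH:2]`. The step drawn here, read from left to right, is a retro-Diels-Alder loss of an alkyne from a 7-oxanorbornadiene to a furan.

The six carbons C2, C4, C7, C9, C8 and C6 form a six-membered ring, and one oxygen spans that ring between C4 and C8. This gives two five-membered rings that share the oxygen. C4 and C8 are the bridgeheads, and each carries one hydrogen besides the oxygen.

Two links of two carbons join the bridgeheads. One is C2 and C6, held by a double bond, each with one hydrogen and no other group. The other is C7 and C9, also held by a double bond. C9 carries one hydrogen. C7 carries the aryl group, a benzene ring with a methoxy group meta to the point of attachment. That aryl group is the one substituent on the skeleton, and it stands next to bridgehead C4.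

Now the bonds. Two bonds break: C8-C6 and C4-C2, the single bonds that tie the bridgeheads to the unsubstituted link. In the same step, C2-C6 rises to a triple bond, C8-C9 rises to a double bond, C7-C4 rises to a double bond, and C9-C7 drops to a single bond. Both bonds from the bridgeheads to the oxygen stay in place.

The new ring is a furan, five-membered and closed through the oxygen, with the aryl group on C7, one atom removed from the oxygen, and one hydrogen each on C4, C8 and C9. C2 and C6 end up as acetylene, each bearing one hydrogen.

B3LYP-D3(BJ)/def2-SVP for energies, geometries and harmonic frequencies alike, an ideal gas at 298.15 K and 1 atm; in this class one molecule passes through the saddle point, and barriers count from the reactant at its lowest located minimum. A Gibbs free energy of activation adds to the electronic barrier the changes in zero-point energy, thermal enthalpy and, times minus the temperature, entropy. In electronic energy 37.2 kcal/mol, in free energy 33.4 kcal/mol: this reaction's correction comes to -3.8 kcal/mol. By itself the entropy term is -1.2 kcal/mol: on one molecule's way to the saddle point, translation and nearly all rotation stay as they were. In the 196 reactions counted for this class the median correction is -3.8 kcal/mol, four in five from -4.4 kcal/mol to -3.0 kcal/mol; here it lies inside that range. Taking 3.8 kcal/mol off the electronic barrier of each of these reactions gave the one in free energy to within 0.8 kcal/mol in at least four cases in five: the margin to keep. 37.2 kcal/mol less 3.8 kcal/mol leaves 33.4 kcal/mol; computed: 33.4 kcal/mol; the gap, 0.0 kcal/mol, lies inside the margin.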